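Which bonds change in the step `C1(/C(NC(=O)S1)=O)=C\c1ccc(/[CH:2]=[CH:1]/C(=O)c2ncccc2)cc1.[CH:4]1=[CH:6]C[CH:3]=[CH:8]1>>c1c([C@H:2]2[C@@H:1]([C@H:6]3C[C@@H:3]2[CH:8]=[CH:4]3)C(=O)c2ncccc2)ccc(/C=C2\SC(NC2=O)=O)c1`, what does its transition state look like, and what does the step cost in energy?

C2-C3 and C1-C6 form. C2-C1 turns into a single bond, C3-C8 becomes a single bond, and C4-C6 drops to a single bond, while C8-C4 becomes a double bond. As drawn, the step is a Diels-Alder reaction.

Next come the groups on the reacting atoms. C2 carries a benzene ring. The para position of that ring carries a further carbon-carbon double bond, joined to a five-membered ring that holds sulfur, nitrogen and two carbonyl groups; this further double bond appears unchanged in the product. C1 carries a ketone carbonyl, and the other side of that ketone is a pyridine ring, bonded through the carbon next to its nitrogen. The alkene carbons C1 and C2 thus bear unlike groups. In the cyclopentadiene, C3 and C6 are both bonded to the methylene carbon, and C8 and C4 are bonded to each other. In the product that methylene carbon bridges C3 and C6, and C2 and C1 are joined in a ring with C3, C8, C4 and C6.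

Throughout, bond orders (Wiberg) and charges are those of GFN2-xTB. What is open here? How long are the forming bonds at the transition state, and are they equally long? How far has each bond order moved? Which partner gives up charge? What is the barrier, and where does the step finish? Structures and energies are those of a neural network potential, OrbMol v2. The potential mimics ωB97M-V/def2-TZVPD. Geometries and energies both include a correction from a small network taught on similar steps at the potential's target DFT level.

Take the new bonds. C2-C3 at the saddle point, 2.11 Å, is shorter than C1-C6, 2.29 Å. Against these lengths stand C2-C3 measuring 1.57 Å at the product end and C1-C6 measuring 1.57 Å at the product end of the path. The new bonds stand at C2-C3 with a bond order of 0.36 at the saddle point and C1-C6 with a bond order of 0.26. In the alkene of the substrate the calculation finds C2-C1 with a bond order of 1.40. The cyclopentadiene ring shows C3-C8 with a bond order of 1.43, C8-C4 with a bond order of 1.41 and C4-C6 with a bond order of 1.48.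

Which partner gives up charge? The cyclopentadiene has given up electron density at the transition state, and the substrate has taken up electron density at the transition state.

Now the energy. Values are gas-phase electronic energy, counted from the isolated molecules. How large is the barrier? This step has a barrier that comes to 11.0 kcal/mol. Where does the step finish? The calculation gives it a -26.1 kcal/mol reaction energy between the separate, relaxed molecules of both sides. The path was traced from a single initial conformer. The carbonyl group on the alkene lies under the diene (endo), and the other approach is not told here.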